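`C/[N+:5]([CH2-:8])=[CH:2]/C#N.C[CH:4]=[CH2:9]>>C[N:5]1[CH2:8][C@@H:4](C)[CH2:9][C@@H:2]1C#N`

`C/[N+:5]([CH2-:8])=[CH:2]/C#N.FC(F)(F)[CH:4]=[CH2:9]>>C[N:5]1[CH2:8][C@@H:4](C(F)(F)F)[CH2:9][C@@H:2]1C#N`

The two reactions shown share their class: either one, taken from left to right as drawn, is a 1,3-dipolar cycloaddition of an azomethine ylide to an alkene.

The single change between the two structures is the group on C4: a methyl group in the methyl member, a trifluoromethyl group in the trifluoromethyl member. The left-hand side of each reaction holds two molecules. One is the ylide, in which N5 carries a formal positive charge, a double bond to C2 and a single bond to C8, a methylene carbon with a formal negative charge; C2 bears the cyano group. The other is the alkene, with a double bond between C4 and the methylene end C9. The right-hand side of each reaction is one molecule with a five-membered ring. That ring runs from N5 through C8, C4, C9 and C2 back to N5. In both members, C2-C9 and C8-C4 are new bonds, and C9-C4 drops to a single bond. N5 and C8 carry no formal charge on the right-hand side, and N5 has three single bonds there. The changed group sits directly on C4 on each side: an atom of the alkene double bond on the left-hand side, and on the right-hand side a ring atom at one end of the new bond C8-C4.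

Either member's reaction energy is a difference between the separate, relaxed molecules of the two sides: right-hand side less left-hand side; what is compared throughout is the electronic reaction energy in the gas phase; the same structures, those optimised at B3LYP-D3(BJ)/def2-SVP, are used at both levels; lower means more negative or less positive, and a lower member is named only where the two differ by more than 1.0 kcal/mol. The reaction energies at M06-2X/def2-TZVP are -58.6 kcal/mol (the methyl member) and -63.7 kcal/mol (the trifluoromethyl member); the trifluoromethyl member's reaction energy is the lower of the two, by 5.1 kcal/mol. Taken at ωB97M-V/def2-TZVP, the reaction energy is -62.8 kcal/mol in the methyl member's case and -67.5 kcal/mol in the trifluoromethyl member's; the two differ by 4.7 kcal/mol, with the trifluoromethyl member the lower. The difference, the trifluoromethyl member's reaction energy less the methyl member's, is itself a reaction energy: that of a formal exchange, the trifluoromethyl member's reaction run forwards and the methyl member's run backwards. From M06-2X/def2-TZVP to ωB97M-V/def2-TZVP, -4.2 kcal/mol is the shift of the methyl member's reaction energy and -3.8 kcal/mol that of the trifluoromethyl member's; the difference between the two changes by 0.4 kcal/mol, from -5.1 kcal/mol to -4.7 kcal/mol. For 381 pairs from 354 reactions of the class, this change of level shifts a reaction energy by 4.5 kcal/mol and the difference within a pair by 0.3 kcal/mol, median sizes; in eight pairs out of ten the difference changes by at most 0.7 kcal/mol; for the 293 pairs that can be ranked at M06-2X/def2-TZVP, the ranking at ωB97M-V/def2-TZVP is the same in 272, reversed in none and too close to call in 21; that count includes this pair. For a pair of the class that was not counted, take the difference at ωB97M-V/def2-TZVP to be its value at M06-2X/def2-TZVP: within 0.7 kcal/mol of that value eight times out of ten; the lower member stays the lower in 272 of 293 pairs that can be ranked; single reaction energies are shifted at least twice as much, 4.5 kcal/mol against 0.3 kcal/mol in the median; whether either level is right in itself, these counts do not say. For this pair the rule is off by 0.4 kcal/mol, a miss within the 0.7 kcal/mol that covers eight pairs in ten; the trifluoromethyl member stays the lower member, at M06-2X/def2-TZVP and at ωB97M-V/def2-TZVP.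

How often such an estimate holds was counted on some computed cases of the class; for further cases it may hold less often.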